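The question asks how high the barrier of this step stands, and what that number depends on. The alcohol `CCC[CH2:6][OH:7]` carries its hydroxyl group on C6, with H6 on the same carbon and a propyl chain beside it. The imine `[CH2:3]=[N:5]CC(=O)OC` ends in an unsubstituted methylene carbon, C3, double-bonded to N5, and N5 bears a methylene group leading to the methyl ester. The reaction as drawn is `CCC[CH2:6][OH:7].COC(=O)C[N:5]=[CH2:3]>>CCC[CH:6]=[O:7].COC(=O)C[NH:5][CH3:3]`. As drawn, from left to right, this step is an uncatalysed transfer of two hydrogens from an alcohol to an imine. On the drawn structures, H6-C6 and O7-H7 break, and H6-C3 and H7-N5 form; C6-O7 rises to a double bond and C3-N5 drops to a single bond.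

From these structures the forecaster reasoned that taking two hydrogens off a primary alcohol costs energy. It expected adding two hydrogens across the methylene imine to release somewhat more. The forecaster argued that the terminal carbon-nitrogen double bond carries no substituent to stabilize it. The ester group should shift this balance only slightly. The forecaster concluded that the exchange should be modestly downhill. The barrier was expected to be set by stretching H6-C6 and O7-H7 at once during the flight of both hydrogens. The forecaster argued that no charge separation is relieved between neutral partners. It also thought that the forming bonds would lag behind the breaking ones. The small imine carbon was thought to lower the barrier a little.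

Energies are given in electronic energy at ωB97M-V/def2-TZVP//B3LYP-D3(BJ)/def2-SVP in the gas phase and a barrier is counted from the separated molecules, unless something else is named. The calculation gives a barrier of 26.3 kcal/mol above the separated molecules, in electronic energy at ωB97M-V/def2-TZVP//B3LYP-D3(BJ)/def2-SVP in the gas phase. On this height, the blind forecast of 34.0 kcal/mol for the barrier in electronic energy above the separated molecules at ωB97M-V/def2-TZVP//B3LYP-D3(BJ)/def2-SVP in the gas phase was 7.7 kcal/mol too high.

The two molecules also form a complex at the reactant end of the path. That starting point gives a barrier of 34.8 kcal/mol above the complex of the two partners, in electronic energy at ωB97M-V/def2-TZVP//B3LYP-D3(BJ)/def2-SVP in the gas phase. Counted from the complex of the two partners the barrier in electronic energy at B3LYP-D3(BJ)/def2-SVP in the gas phase is 13.1 kcal/mol higher than counted from the separated molecules. The depth of the complex is no sharp number here: in a double-zeta basis close partners borrow each other's basis functions, and that lowers both the complex and the transition state by a few kcal/mol against the separated molecules.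

Next comes the level of theory. Level after level on the same structures (the saddle point and the minima on both sides, from B3LYP-D3(BJ)/def2-SVP), the barrier in electronic energy above the separated molecules in the gas phase reads 14.5 kcal/mol at B3LYP-D3(BJ)/def2-SVP, 25.9 kcal/mol at M06-2X/6-311+G(d,p), 22.8 kcal/mol at M06-2X/6-31G(d), 24.5 kcal/mol at ωB97X-D/def2-TZVP and 26.3 kcal/mol at ωB97M-V/def2-TZVP. Shift by shift, set against B3LYP-D3(BJ)/def2-SVP, M06-2X/6-31G(d)//B3LYP-D3(BJ)/def2-SVP raises the barrier, counted from the separated molecules, by 8.3 kcal/mol; both barriers are in electronic energy in the gas phase. In the same way, set against B3LYP-D3(BJ)/def2-SVP, M06-2X/6-311+G(d,p)//B3LYP-D3(BJ)/def2-SVP raises the barrier, counted from the separated molecules, by 11.4 kcal/mol; both barriers are in electronic energy in the gas phase. Likewise, set against B3LYP-D3(BJ)/def2-SVP, ωB97X-D/def2-TZVP//B3LYP-D3(BJ)/def2-SVP raises the barrier, counted from the separated molecules, by 10.0 kcal/mol; both barriers are in electronic energy in the gas phase.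

What remains is where the step leads. The step has a reaction energy of -7.4 kcal/mol between the minima at the two ends of the path, in electronic energy at ωB97M-V/def2-TZVP//B3LYP-D3(BJ)/def2-SVP in the gas phase. Its two minima also show a reaction energy of -7.8 kcal/mol between the minima at the two ends of the path, in electronic energy at B3LYP-D3(BJ)/def2-SVP in the gas phase. The two sides have a reaction energy of -12.4 kcal/mol between the separate, relaxed molecules of the two sides, in electronic energy at ωB97M-V/def2-TZVP//B3LYP-D3(BJ)/def2-SVP in the gas phase. The blind forecast of -5.0 kcal/mol for the reaction energy in electronic energy between the separate, relaxed molecules of the two sides at ωB97M-V/def2-TZVP//B3LYP-D3(BJ)/def2-SVP in the gas phase was 7.4 kcal/mol too high.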